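When `C[C:9]1=[N+:5]([O-:8])CCC1` meets `[CH:7]#[C:6]COC(=O)OC`, which way round does the triple bond add?

Good question, and it helps to begin with what the two routes share. Both start from these same two molecules. The ring compound offers a chain of three atoms, C9, N5 and O8, with the methyl group on C9 and the oxygen on N5. The alkyne offers two carbons: C6, which bears the side chain, and C7, which bears a hydrogen. What differs is only the pairing of the ends.

One pairing is the substituted carbon at carbon path, drawn as `C[C:9]1=[N+:5]([O-:8])CCC1.COC(=O)OC[C:6]#[CH:7]>>COC(=O)OC[C:6]1=[CH:7][O:8][N:5]2CCC[C@:9]21C`. Here C9-C6 forms and O8-C7 forms, and the result is `COC(=O)OCC1=CON2CCC[C@@]12C`. The other pairing is the substituted carbon at oxygen path, drawn as `C[C:9]1=[N+:5]([O-:8])CCC1.COC(=O)OC[C:6]#[CH:7]>>COC(=O)OC[C:6]1=[CH:7][C@:9]2(C)CCC[N:5]2[O:8]1`. Here C9-C7 forms and O8-C6 forms, and the result is `COC(=O)OC[C:6]1=[CH:7][C@:9]2(C)CCC[N:5]2[O:8]1`. Look at the two products side by side. Each holds two rings of five atoms that share the bond C9-N5, and that bond drops to a single bond on either route. C6-C7 drops to a double bond on either route as well. The products differ in where the side chain ends up: beside C9 on one route, beside O8 on the other.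

Before we walk along the paths, we need our terms: by bond order is meant the Wiberg bond order in the IAO basis, by charge the IAO charge, at B3LYP-D3(BJ)/def2-SVP. That leaves some open questions. How long are the new bonds at each transition state? How high is each barrier? Do the two routes differ anywhere in the atoms that react?

Take the geometry. On both routes the reacting atoms form a ring of five atoms at the transition state. For the route that joins C9 to C6, the optimised structure has C9-C6 at 2.29 Å and O8-C7 at 2.00 Å at the transition state of the substituted carbon at carbon path. Its rival shows C9-C7 at 2.14 Å and O8-C6 at 2.13 Å at the transition state of the substituted carbon at oxygen path.

Now the energies, and here is the convention we will use: unless something else is named, an energy here is an electronic energy at ωB97M-V/def2-TZVP on geometries from B3LYP-D3(BJ)/def2-SVP in the gas phase and a barrier is counted from the separated molecules. Both routes are counted from one common zero, the two starting molecules. On that footing, the barrier in electronic energy above the separated molecules at ωB97M-V/def2-TZVP//B3LYP-D3(BJ)/def2-SVP in the gas phase on the substituted carbon at oxygen path, 10.5 kcal/mol, and that on the substituted carbon at carbon path, 10.7 kcal/mol, are about the same. Put as a gap, the barrier in electronic energy above the separated molecules at ωB97M-V/def2-TZVP//B3LYP-D3(BJ)/def2-SVP in the gas phase of the substituted carbon at carbon path and that of the substituted carbon at oxygen path lie 0.2 kcal/mol apart, which counts as about the same. For the verdict, The substituted carbon at oxygen path and the substituted carbon at carbon path lie too close to name a winner.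

What about the products? The calculation has the reaction energy in electronic energy between the separate, relaxed molecules of the two sides at ωB97M-V/def2-TZVP//B3LYP-D3(BJ)/def2-SVP in the gas phase on the substituted carbon at oxygen path, -50.5 kcal/mol, and that on the substituted carbon at carbon path, -50.6 kcal/mol, are about the same.

Next, where on the way does the saddle region lie? Here, the transition state is early in both paths. Within the route that joins C9 to C6, how do the two new bonds compare? The answer is that at the transition state of the substituted carbon at carbon path, O8-C7 and C9-C6 are about equally far along.

Then come the charges, atom by atom. Begin with the carbon of the ring compound: the charge on C9 at the transition state of the substituted carbon at oxygen path, 0.13 e, and that at the transition state of the substituted carbon at carbon path, 0.13 e, are about the same. At the oxygen, the charge on O8 at the transition state of the substituted carbon at carbon path, -0.41 e, is more positive than that at the transition state of the substituted carbon at oxygen path, -0.44 e. The alkyne carbons are where you should look closely. The route that joins C9 to C6 carries -0.16 e on C6 at the transition state of the substituted carbon at carbon path and -0.13 e on C7. Its rival carries -0.28 e on C7 at the transition state of the substituted carbon at oxygen path and 0.01 e on C6.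

Finally, look at the barriers once again, with the energies taken from the method that gave the geometries: the barrier in electronic energy above the separated molecules at B3LYP-D3(BJ)/def2-SVP in the gas phase on the substituted carbon at oxygen path, 5.9 kcal/mol, and that on the substituted carbon at carbon path, 5.6 kcal/mol, are about the same.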